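The tert-butyl member: `CC(C)(C)[N+:1]([B-:5](Cl)(Cl)[CH2:6][CH:2]=[CH2:9])=[CH2:7]>>CC(C)(C)[N:1]([B:5](Cl)Cl)[CH2:7][CH2:9][CH:2]=[CH2:6]`. The cyanomethyl member: `N#CC[N+:1]([B-:5](Cl)(Cl)[CH2:6][CH:2]=[CH2:9])=[CH2:7]>>N#CC[N:1]([B:5](Cl)Cl)[CH2:7][CH2:9][CH:2]=[CH2:6]`. Taken from left to right as drawn, each of the two reactions is a transfer of the allyl group from boron to the imine carbon within the adduct of an allylborane with an imine, over a ring of six, giving an aminoborane.

The single change between the two structures is the group on N1: the tert-butyl member carries a tert-butyl group there, the cyanomethyl member a cyanomethyl group, which is a methylene carbon bearing a cyano group. The account of the bonds is the same for both reactions. The left-hand side is one molecule, the adduct. In it N1 carries a formal positive charge and is joined to C7 by a double bond, while B5 carries a formal negative charge and holds the allyl group through C6. Within that allyl group, C6 is joined to C2 by a single bond, and C2 to the end carbon C9 by a double bond. The right-hand side is one molecule too, the aminoborane, with no formal charge on N1 or B5. Its new bond is C9-C7, and C6-B5 is gone. C2-C6 rises to a double bond, C9-C2 drops to a single bond, and N1-C7 drops to a single bond. On both sides the changed group is attached directly to N1, an atom whose bonds change; C7 and B5 are the other two atoms attached to N1.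

What is compared throughout is the electronic reaction energy in the gas phase; one definition serves both members: right-hand side less left-hand side, taken between the reactant and the product, each at its lowest located minimum; lower means more negative or less positive, and a lower member is named only where the two differ by more than 1.0 kcal/mol; at neither level is a structure relaxed again: reactants and products stand as optimised at B3LYP-D3(BJ)/def2-SVP. The tert-butyl member's reaction energy at B3LYP-D3(BJ)/def2-SVP amounts to -17.8 kcal/mol, the cyanomethyl member's to -24.8 kcal/mol, so that the cyanomethyl member lies 7.0 kcal/mol lower. At B3LYP-D3(BJ)/def2-TZVP the tert-butyl member shows a reaction energy of -16.3 kcal/mol, the cyanomethyl member one of -22.8 kcal/mol; the difference comes to 6.5 kcal/mol, and the lower value belongs to the cyanomethyl member. The difference, the cyanomethyl member's reaction energy less the tert-butyl member's, is itself a reaction energy: that of a formal exchange, the cyanomethyl member's reaction run forwards and the tert-butyl member's run backwards. As the level changes, the tert-butyl member's reaction energy shifts by +1.5 kcal/mol, the cyanomethyl member's by +2.0 kcal/mol; the difference between the two changes by 0.5 kcal/mol, from -7.0 kcal/mol to -6.5 kcal/mol. The count for this class covers 182 pairs built from 134 reactions: the median shift of a reaction energy is 0.9 kcal/mol in size, the median change of a difference 0.4 kcal/mol; eight in ten differences change by 0.8 kcal/mol or less; of 102 pairs with a lower member at B3LYP-D3(BJ)/def2-SVP, that member is still the lower at B3LYP-D3(BJ)/def2-TZVP in 90, the other one in none, and the call is too close in 12; this pair was itself counted for the class. Given a further pair from this class, the difference at B3LYP-D3(BJ)/def2-SVP is kept as the estimate at B3LYP-D3(BJ)/def2-TZVP, with 0.8 kcal/mol either way covering eight cases out of ten; of the 102 ranked pairs the ranking survives in 90; one reaction energy alone shifts by 0.9 kcal/mol in the median, at least double the 0.4 kcal/mol of a difference; what is measured is the change of level, not the error of either level. Carried over unchanged, this pair's difference would be off by 0.5 kcal/mol, within the 0.8 kcal/mol allowed; the ranking is the same both times: the cyanomethyl member lies lower at B3LYP-D3(BJ)/def2-SVP and at B3LYP-D3(BJ)/def2-TZVP.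

How often such an estimate holds was counted on some computed cases of the class; for further cases it may hold less often.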